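`CC[C:1]#[N+:8][O-:6].O=C1C=CC(=O)[CH:7]=[C:2]1Br>>CC[C:1]1=[N:8][O:6][C@@H:7]2C(=O)C=CC(=O)[C@:2]12Br`

`CC[C:1]#[N+:8][O-:6].O=C1C=CC(=O)[CH:7]=[C:2]1Cl>>CC[C:1]1=[N:8][O:6][C@@H:7]2C(=O)C=CC(=O)[C@:2]12Cl`

The two reactions shown share their class: either one, taken from left to right as drawn, is a 1,3-dipolar cycloaddition of a nitrile oxide to an alkene.

The one change between the two drawings is the halogen on C2 of the ring: bromine in the bromo member, chlorine in the chloro member. On the left-hand side of each reaction stand two separate molecules. One is the nitrile oxide, with an ethyl group on C1, C1 triple-bonded to N8, and N8 joined to O6; N8 carries a positive charge and O6 a negative charge. The other is a six-membered ring with two carbonyl groups opposite each other, and its C2-C7 double bond has the halogen on C2 and a hydrogen on C7. On the right-hand side stands one molecule with two rings sharing C2 and C7. Two bonds are new there: C1-C2 and O6-C7. They close a five-membered ring of C1, N8, O6, C7 and C2. C2-C7 drops to a single bond. C1-N8, triple on the left, is a double bond on the right, and the charges on N8 and O6 are gone. The halogen stands directly on C2 on both sides, on an atom that takes a new bond. On the right, C2 has C1, C7, a carbonyl carbon and the halogen as its four neighbours.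

Neither the kind of energy nor the medium changes: each number is an electronic reaction energy in the gas phase; the four numbers rest on the structures optimised at B3LYP-D3(BJ)/def2-SVP; lower means further towards the negative; at 1.0 kcal/mol or less apart, two reaction energies are too close to call; right-hand side less left-hand side, taken between the separate, relaxed molecules of the two sides: that is either member's reaction energy.

At M06-2X/def2-TZVP the reaction energy of the bromo member is -34.6 kcal/mol and that of the chloro member -33.5 kcal/mol; the difference comes to 1.1 kcal/mol, and the lower value belongs to the bromo member.

At ωB97M-V/def2-TZVP the bromo member shows a reaction energy of -39.9 kcal/mol, the chloro member one of -38.8 kcal/mol, so that the bromo member lies 1.1 kcal/mol lower.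

Run the chloro member's reaction forwards and the bromo member's backwards, on paper: the energy of that exchange is the chloro member's reaction energy less the bromo member's.

As the level changes, the bromo member's reaction energy shifts by -5.3 kcal/mol, the chloro member's by -5.3 kcal/mol: the difference stays at +1.1 kcal/mol, the same to the tenth.

The count for this class covers 865 pairs built from 961 reactions: this change of level shifts a reaction energy by 4.3 kcal/mol and the difference within a pair by 0.3 kcal/mol, median sizes; in eight pairs out of ten the difference changes by at most 0.7 kcal/mol; ranking is possible at M06-2X/def2-TZVP for 595 pairs: at ωB97M-V/def2-TZVP the ranking comes out the same in 561, opposite in none, too close to call in 34; this pair is part of that count.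

For a pair of the class that was not counted, no correction is applied: the difference at M06-2X/def2-TZVP is taken over at ωB97M-V/def2-TZVP, and eight times out of ten that misses by 0.7 kcal/mol or less; of the 595 ranked pairs the ranking survives in 561; for a single reaction energy the median shift is 4.3 kcal/mol, two times the difference's 0.3 kcal/mol or more; agreement between the two settings is counted; the accuracy of either level is a separate matter.

In this pair the difference is the same to the tenth at both settings, within the rule's 0.7 kcal/mol; at M06-2X/def2-TZVP as at ωB97M-V/def2-TZVP, the lower reaction energy belongs to the bromo member.

How often such an estimate holds was counted on some computed cases of the class; for further cases it may hold less often.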